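`C/[N+:7]([O-:2])=[CH:5]/c1ccc(Cl)cc1.c1coc([C:1]#[CH:9])c1`

Five atoms make up the ring in which the bonds change: O2, N7 and C5 from one partner, C1 and C9 from the other. The reaction as drawn is `C/[N+:7]([O-:2])=[CH:5]/c1ccc(Cl)cc1.c1coc([C:1]#[CH:9])c1>>C[N:7]1[O:2][CH:9]=[C:1](c2ccco2)[C@@H:5]1c1ccc(Cl)cc1`. As drawn, from left to right, this step is a 1,3-dipolar cycloaddition of a nitrone to an alkyne. The nitrone `C/[N+:7]([O-:2])=[CH:5]/c1ccc(Cl)cc1` carries a methyl group on N7, and C5 bears a chlorophenyl ring and a single hydrogen. N7 holds the formal positive charge, O2 holds the formal negative charge, and a double bond joins N7 to C5. The alkyne `c1coc([C:1]#[CH:9])c1` has a furan ring on C1 and a hydrogen on C9, the terminal carbon. The product `C[N:7]1[O:2][CH:9]=[C:1](c2ccco2)[C@@H:5]1c1ccc(Cl)cc1` holds a five-membered ring. The methyl group stands on N7 there, the furan ring on C1 and the chlorophenyl ring on C5. Reading the two sides against each other, two bonds form: C5-C1 joins the nitrone carbon to the inner alkyne carbon, and O2-C9 joins the oxygen to the terminal one. C5-N7 drops to a single bond, and the triple bond between C1 and C9 appears as a double bond in the product, with the formal charges gone. How high the barrier stands and where the transition state lies are left to the calculation.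

For the path that comes next, unless the sentence names something else, read every energy as electronic energy at B3LYP-D3(BJ)/def2-SVP in the gas phase and every barrier as measured from the complex of the two partners. Throughout, charges are IAO charges and bond orders are Wiberg bond orders in the IAO basis. The path has a single stage. The atoms to watch are C5 and C1 on one side, O2 and C9 on the other: once 26% of the stretch of the path in which the bonds change lies behind, the electronic energy at B3LYP-D3(BJ)/def2-SVP in the gas phase has come to 14.1 kcal/mol above the complex of the two partners; C5-C1 measures 2.49 Å (bond order 0.12), O2-C9 measures 2.19 Å (0.18).

Where does the transition state lie? The transition state is reached at 45% of the stretch of the path in which the bonds change. And how far has the pair of forming bonds come in bond order at that point? The two forming bonds have made 33% of their change in bond order at the transition state, on average: by that measure (under 40% early, over 60% late) it is early; where it lies on the way, in per cent of the stretch, is another measure. How high is the barrier? The calculation gives a 17.5 kcal/mol barrier above the complex of the two partners, in electronic energy at B3LYP-D3(BJ)/def2-SVP in the gas phase. Beside it stands a 19.7 kcal/mol barrier above the complex of the two partners, in electronic energy at ωB97M-V/def2-TZVP//B3LYP-D3(BJ)/def2-SVP in the gas phase.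

Then the eye returns to C5-C1 and O2-C9: once 99% of the stretch of the path in which the bonds change lies behind, the electronic energy at B3LYP-D3(BJ)/def2-SVP in the gas phase has come to 24.6 kcal/mol below the complex of the two partners; C5-C1 measures 1.62 Å (bond order 0.91), O2-C9 measures 1.41 Å (1.03). The path goes on beyond the point at 99% of that stretch: the energy there is still 11.3 kcal/mol above the minimum at the product end of the path. The calculation finds a reaction energy that comes to -35.9 kcal/mol between the minima at the two ends of the path, in electronic energy at B3LYP-D3(BJ)/def2-SVP in the gas phase.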